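`FC(F)(F)[C:6]#[N+:3][O-:9].C/[CH:5]=[CH:4]\Cl>>C[C@@H:5]1[C:6](C(F)(F)F)=[N:3][O:9][C@@H:4]1Cl`

`FC(F)(F)[C:6]#[N+:3][O-:9].CC/[CH:4]=[CH:5]\C>>CC[C@H:4]1[O:9][N:3]=[C:6](C(F)(F)F)[C@H:5]1C`

The two reactions shown share their class: either one, taken from left to right as drawn, is a 1,3-dipolar cycloaddition of a nitrile oxide to an alkene.

The chloro member and the ethyl member start from the same nitrile oxide, `[O-:9][N+:3]#[C:6]C(F)(F)F`: a chain of C6, N3 and O9, with a trifluoromethyl group on C6, a formal positive charge on N3 and a formal negative charge on O9. The other molecule on the left-hand side of each member is an alkene with its double bond between C4 and C5, and C5 carries a methyl group. The right-hand side of each member is one molecule with a ring of five atoms: C4, C5, C6, N3 and O9. Two new bonds appear there. C6-C5 forms, joining the nitrile oxide carbon to one alkene carbon. O9-C4 forms, joining the oxygen to the other alkene carbon. C5-C4 drops to a single bond. C6-N3, drawn triple on the left, is drawn double on the right. The formal charges on N3 and O9 are gone.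

The one group that changes is the one on C4: a chlorine atom in the chloro member, an ethyl group in the ethyl member. On the left-hand side it sits directly on an alkene carbon whose bonds change. On the right-hand side it sits on that same atom, now a ring carbon bonded to O9 and C5.

Lower means more negative or less positive, and a lower member is named only where the two differ by more than 1.0 kcal/mol; either member's reaction energy is a difference between the separate, relaxed molecules of the two sides: right-hand side less left-hand side; the four reaction energies are electronic energies, computed at B3LYP-D3(BJ)/def2-SVP; the structures of reactants and products were optimised once, in the gas phase, and both media use them.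

Taken in the gas phase, the reaction energy is -49.2 kcal/mol in the chloro member's case and -51.4 kcal/mol in the ethyl member's, so that the ethyl member lies 2.2 kcal/mol lower.

The reaction energies in a conductor-like polarizable continuum model of toluene are -50.2 kcal/mol (the chloro member) and -52.5 kcal/mol (the ethyl member); the two differ by 2.3 kcal/mol, with the ethyl member the lower.

The difference, the ethyl member's reaction energy less the chloro member's, is itself a reaction energy: that of a formal exchange, the ethyl member's reaction run forwards and the chloro member's run backwards.

As the medium changes, the chloro member's reaction energy shifts by -1.0 kcal/mol, the ethyl member's by -1.1 kcal/mol; the difference was -2.2 kcal/mol and becomes -2.3 kcal/mol: a change of 0.1 kcal/mol.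

For this class the count runs over 865 pairs, which draw on 961 reactions: a reaction energy shifts by 0.4 kcal/mol in the median, a difference by 0.3 kcal/mol (sizes only); eight in ten differences change by 0.7 kcal/mol at most; a lower member is named in the gas phase in 624 pairs; in the conductor-like model of toluene that member stays lower in 589, gives way in none, and the call is too close in 35; that count includes this pair.

In the case of one more pair from this class, carry the difference in the gas phase over unchanged; eight times out of ten the difference in the conductor-like model of toluene lies within 0.7 kcal/mol of that; the lower member stays the lower in 589 of 624 pairs that can be ranked; the 0.3 kcal/mol of a difference compares with 0.4 kcal/mol for a reaction energy on its own: larger, though not double; whether the continuum model is right in itself, these counts do not say.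

In this pair the difference changes by 0.1 kcal/mol, within the rule's 0.7 kcal/mol; the ethyl member stays the lower member, in the gas phase and in the conductor-like model of toluene.

How often such an estimate holds was counted on some computed cases of the class; for further cases it may hold less often.

B3LYP-D3(BJ)/def2-SVP puts the gas-phase reaction energies too high: on the same geometries ωB97M-V/def2-TZVP gives -56.4 kcal/mol for the chloro member and -58.5 kcal/mol for the ethyl member.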